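`COc1cccc(-c2ccc(-[c:9]3[n:4][s:7][c:5](=O)[o:3]3)o2)c1`

What sits at the reacting atoms? C9 is a ring carbon that carries a furan, and that furan bears a methoxyphenyl group. In the ring, C9 is bonded to N4 and to O3. C5 carries a carbonyl oxygen and stands between O3 and S7, and S7 is bonded to N4, which closes a five-membered ring. What is drawn to happen to this ring? The step is drawn as `COc1cccc(-c2ccc(-[c:9]3[n:4][s:7][c:5](=O)[o:3]3)o2)c1>>COc1cccc(-c2ccc([C:9]#[N+:4][S-:7])o2)c1.O=[C:5]=[O:3]`. The step drawn here, read from left to right, is a loss of carbon dioxide from a 1,3,4-oxathiazol-2-one to a nitrile sulfide. The drawing settles which bonds go: C9-O3 breaks and S7-C5 breaks. C5-O3 rises to a double bond in the carbon dioxide, and the product shows C9 triply bonded to N4.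

What should that cost? The forecaster reasoned that the cost would lie mainly in breaking two sigma bonds, and that the developing pi bonds would repay it only in part. It reasoned that the furan and its methoxyphenyl group should delocalise the forming dipole and so lower the barrier somewhat. Where should the step end? The forecaster thought the nitrile sulfide a high-energy dipole with weak nitrogen-sulfur bonding. It reasoned that the gain from carbon dioxide should fall short of the loss of the two ring bonds and the ring's delocalization. The step should end uphill in electronic energy, with the conjugation expected to ease the climb.

A number for the barrier needs its terms fixed at the outset. Barriers are counted from the reactant at its lowest located minimum; unless something else is named they are given in electronic energy, in the gas phase, at ωB97M-V/def2-TZVP//B3LYP-D3(BJ)/def2-SVP. The calculation finds a 42.7 kcal/mol barrier in electronic energy above the reactant at its lowest located minimum at ωB97M-V/def2-TZVP//B3LYP-D3(BJ)/def2-SVP in the gas phase. The blind forecast of 31.0 kcal/mol for the barrier in electronic energy above the reactant at its lowest located minimum at ωB97M-V/def2-TZVP//B3LYP-D3(BJ)/def2-SVP in the gas phase was 11.7 kcal/mol too low.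

Does the count depend on where it starts? A second starting point gives a 42.6 kcal/mol barrier in electronic energy above the minimum at the reactant end of the path at ωB97M-V/def2-TZVP//B3LYP-D3(BJ)/def2-SVP in the gas phase.

How far does the number move when the method changes on the same geometries? With the saddle point and the minima on both sides kept as optimised at B3LYP-D3(BJ)/def2-SVP, the barrier in electronic energy above the reactant at its lowest located minimum in the gas phase comes to 34.9 kcal/mol at B3LYP-D3(BJ)/def2-SVP, 39.6 kcal/mol at M06-2X/6-311+G(d,p), 39.1 kcal/mol at ωB97X-D/6-311+G(d,p), 42.0 kcal/mol at ωB97X-D/def2-TZVP and 42.7 kcal/mol at ωB97M-V/def2-TZVP. Taking the levels in turn, set against B3LYP-D3(BJ)/def2-SVP, M06-2X/6-311+G(d,p)//B3LYP-D3(BJ)/def2-SVP raises the barrier, counted from the reactant at its lowest located minimum, by 4.7 kcal/mol, both in electronic energy in the gas phase. Likewise, set against B3LYP-D3(BJ)/def2-SVP, ωB97X-D/6-311+G(d,p)//B3LYP-D3(BJ)/def2-SVP raises the barrier, counted from the reactant at its lowest located minimum, by 4.2 kcal/mol, both in electronic energy in the gas phase. Finally, set against B3LYP-D3(BJ)/def2-SVP, ωB97X-D/def2-TZVP//B3LYP-D3(BJ)/def2-SVP raises the barrier, counted from the reactant at its lowest located minimum, by 7.1 kcal/mol, both in electronic energy in the gas phase.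

Does a continuum around the molecule move the saddle point? Two continuum models in two media answer that. Going from the gas phase to a conductor-like polarizable continuum model of acetonitrile at B3LYP-D3(BJ)/def2-SVP, in electronic energy, moves the barrier, counted from the reactant at its lowest located minimum, by 0.9 kcal/mol, which counts as about the same. Alongside it, going from the gas phase to the SMD (solvation model based on density) continuum model of acetonitrile at B3LYP-D3(BJ)/def2-SVP, in electronic energy, lowers the barrier, counted from the reactant at its lowest located minimum, by 1.2 kcal/mol. For the other medium, going from the gas phase to a conductor-like polarizable continuum model of toluene at B3LYP-D3(BJ)/def2-SVP, in electronic energy, moves the barrier, counted from the reactant at its lowest located minimum, by 0.4 kcal/mol, which counts as about the same. With the second model, going from the gas phase to the SMD (solvation model based on density) continuum model of toluene at B3LYP-D3(BJ)/def2-SVP, in electronic energy, moves the barrier, counted from the reactant at its lowest located minimum, by 0.9 kcal/mol, which counts as about the same.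

Where does the step lead? Its end point carries a reaction energy in electronic energy between the minima at the two ends of the path at ωB97M-V/def2-TZVP//B3LYP-D3(BJ)/def2-SVP in the gas phase that comes to 17.8 kcal/mol. A second level records a reaction energy in electronic energy between the minima at the two ends of the path at B3LYP-D3(BJ)/def2-SVP in the gas phase that comes to 7.8 kcal/mol. The step also has a reaction energy in electronic energy between the separate, relaxed molecules of the two sides at ωB97M-V/def2-TZVP//B3LYP-D3(BJ)/def2-SVP in the gas phase that comes to 21.9 kcal/mol. The blind forecast of 8.0 kcal/mol for the reaction energy in electronic energy between the separate, relaxed molecules of the two sides at ωB97M-V/def2-TZVP//B3LYP-D3(BJ)/def2-SVP in the gas phase was 13.9 kcal/mol too low.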